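What can be read off the drawings before any energy is asked for? In `CC(=O)[C:1]#[N+:9][O-:3]` the carbon C1 carries an acetyl group and is joined through N9 to the oxide oxygen O3. In `N#CC[CH:4]=[CH2:6]` the alkene carbon C4 bears a cyanomethyl group, while C6 is a bare methylene end. Two bonds form, C1-C6 and O3-C4, and the product `CC(=O)[C:1]1=[N:9][O:3][C@H:4](CC#N)[CH2:6]1` holds a ring of five atoms.

How high should the climb be? The forecaster reasoned that the acetyl group would leave the dipole short of electrons and strengthen its interaction with the alkene. It thought that the cyanomethyl group would weaken the alkene as a nucleophile only slightly, so the barrier was expected somewhat below the middle of the range for this class. The forecaster argued that trading two pi bonds for two sigma bonds in a stable ring should release much energy.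

A number means nothing until its convention is fixed: unless something else is named, an energy here is an electronic energy at ωB97M-V/def2-TZVP on geometries from B3LYP-D3(BJ)/def2-SVP in the gas phase, and a barrier is counted from the separated molecules. For this saddle point the calculation gives a barrier in electronic energy above the separated molecules at ωB97M-V/def2-TZVP//B3LYP-D3(BJ)/def2-SVP in the gas phase that comes to 8.2 kcal/mol. The blind forecast of 12.0 kcal/mol for the barrier in electronic energy above the separated molecules at ωB97M-V/def2-TZVP//B3LYP-D3(BJ)/def2-SVP in the gas phase came out 3.8 kcal/mol too high. On the other side of the saddle point lies a reaction energy of -55.4 kcal/mol in electronic energy between the separate, relaxed molecules of the two sides at ωB97M-V/def2-TZVP//B3LYP-D3(BJ)/def2-SVP in the gas phase. As to that quantity, the blind forecast of -46.0 kcal/mol for the reaction energy in electronic energy between the separate, relaxed molecules of the two sides at ωB97M-V/def2-TZVP//B3LYP-D3(BJ)/def2-SVP in the gas phase came out 9.4 kcal/mol too high.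

Which other kinds of energy have to be known? With the vibrations counted, going from electronic energy to electronic energy with zero-point energy at B3LYP-D3(BJ)/def2-SVP in the gas phase moves the barrier, counted from the separated molecules, by 0.7 kcal/mol, which counts as about the same. And the enthalpy? Going from electronic energy to enthalpy at B3LYP-D3(BJ)/def2-SVP in the gas phase moves the barrier, counted from the separated molecules, by 0.3 kcal/mol, which counts as about the same. The free energy of activation is the difference in free energy between the saddle point and the starting molecules, and it is the quantity that enters a rate. Here going from electronic energy to free energy (harmonic, 1 atm) at B3LYP-D3(BJ)/def2-SVP in the gas phase raises the barrier, counted from the separated molecules, by 12.8 kcal/mol. What does the treatment of the low modes do? The answer is that going from electronic energy to free energy (low modes after Grimme, 1 atm) at B3LYP-D3(BJ)/def2-SVP in the gas phase raises the barrier, counted from the separated molecules, by 13.8 kcal/mol.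

Does the functional matter on fixed geometries? The comparison is direct: keeping the structures of the saddle point and of the minima on both sides as B3LYP-D3(BJ)/def2-SVP gave them, the barrier in electronic energy above the separated molecules in the gas phase is 3.9 kcal/mol at B3LYP-D3(BJ)/def2-SVP, 6.2 kcal/mol at B3LYP-D3(BJ)/def2-TZVP, 10.2 kcal/mol at M06-2X/def2-TZVP, 4.4 kcal/mol at PBE0-D3(BJ)/def2-SVP and 8.2 kcal/mol at ωB97M-V/def2-TZVP. One question remains, the standard state, and there the computed result is a barrier in free energy (low modes after Grimme, 1 M) above the separated molecules at ωB97M-V/def2-TZVP//B3LYP-D3(BJ)/def2-SVP in the gas phase that comes to 20.1 kcal/mol.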